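`COc1ccccc1[N:10]=[C:5]=[N:9]C.[O:2]=[CH:1][OH:3]`

The bonds to be made and broken are N10-H3, C5-O2 and O3-H3, all in the reaction `COc1ccccc1[N:10]=[C:5]=[N:9]C.[O:2]=[CH:1][OH:3]>>COc1ccccc1[NH:10]/[C:5](=[N:9]/C)[O:2][CH:1]=[O:3]`. The step drawn here, read from left to right, is an addition of a carboxylic acid to a carbodiimide over a ring of six, giving the O-acylisourea.

What are the two molecules? One is a carbodiimide, with C5 between N10 and N9 and a double bond from C5 to each nitrogen. N9 carries a methyl group. N10 carries a benzene ring, and that ring has a methoxy group on the carbon next to the one bonded to N10. The other molecule is formic acid: C1 carries one hydrogen, a double bond to O2 and a single bond to O3, and O3 carries H3.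

Which oxygen bonds to the carbodiimide? The new C5-O2 bond goes to O2, the doubly bonded oxygen of the acid, while H3 stands on the other oxygen, O3.

Where does H3 go? It passes from O3 to N10, the nitrogen that bears the benzene ring: O3-H3 breaks and N10-H3 forms.

What happens to the neighbouring bonds? N10-C5 drops to a single bond. O2-C1 drops to a single bond, and C1-O3 rises to a double bond, so O3 is the doubly bonded oxygen at C1 in the product.

What stands at C5 in the product? C5 is bonded to N10 and O2 and doubly bonded to N9. O2 links C5 to C1, which forms a formyl group with O3.

A solvent model enters by single points alone, on the geometries optimised in the gas phase; as its zero a barrier has the separated molecules; all barriers rest on electronic energies from B3LYP-D3(BJ)/def2-SVP. From a conductor-like polarizable continuum model of acetonitrile to the SMD (solvation model based on density) continuum model of acetonitrile this step's barrier goes from 6.6 kcal/mol to 7.3 kcal/mol, a shift of +0.7 kcal/mol with the change of model. Looking at all 69 counted steps of this class, the same change of model shifts the barrier by +0.8 kcal/mol in the median, and by +0.5 kcal/mol to +1.2 kcal/mol in eight of ten; this step, itself counted, lies within that span. When a further step of the class is taken up, its barrier in the conductor-like model of acetonitrile plus 0.8 kcal/mol stands for the one in the SMD model of acetonitrile; the margin that goes with the estimate is 0.4 kcal/mol, the farthest that the span runs from its median; the margin is on the shift alone, not on how true either model is. On the present step 6.6 kcal/mol plus 0.8 kcal/mol comes out at 7.4 kcal/mol, beside 7.3 kcal/mol computed in the SMD model of acetonitrile; the two lie 0.1 kcal/mol apart, inside the margin; with nothing added the gap would be 0.7 kcal/mol. On the same geometries the more reliable ωB97M-V/def2-TZVP puts this step's gas-phase barrier 5.8 kcal/mol higher than B3LYP-D3(BJ)/def2-SVP does.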